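I look at the drawing before anything else: `C=C/[CH:2]=[N+:4](\C)[CH2-:5].C/[CH:3]=[CH:1]/CC#N>>C=C[C@@H:2]1[N:4](C)[CH2:5][C@@H:3](C)[C@@H:1]1CC#N`. This is the vinyl member. The dipole `C=C/[CH:2]=[N+:4](/[CH2-:5])C` carries a vinyl group on C2. N4 carries a methyl group, and C5 is a bare methylene end. The alkene `C/[CH:3]=[CH:1]/CC#N` has a methyl group on C3 and a cyanomethyl group on C1. Two bonds form, C2-C1 and C5-C3, and a ring of five atoms closes. The other member starts from `[CH2-:5]/[N+:4](C)=[CH:2]/C` and the same alkene. I swap one group: methyl for vinyl on C2. Nothing else differs. C2 gains a bond in this step, and the change sits directly on that reacting atom. I fix that and move on.

What should the vinyl group do? The forecaster reasoned that it would extend the conjugated system of the dipole. That should raise the filled frontier orbital of the dipole and narrow the gap to the empty orbital of the alkene. Conjugation in the reactant should work the other way. The forecaster concluded that the vinyl member would have the lower barrier. It guessed a size for the gap as well.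

The setting, unless another is named: electronic energy, ωB97M-V/def2-TZVP//B3LYP-D3(BJ)/def2-SVP, the gas phase, with a barrier measured from the separated molecules. On the order of the two members, the blind forecast that the vinyl member would have the lower barrier does not hold: the barrier in electronic energy above the separated molecules at ωB97M-V/def2-TZVP//B3LYP-D3(BJ)/def2-SVP in the gas phase for the methyl member, -3.3 kcal/mol, is lower than that for the vinyl member, -1.1 kcal/mol. The blind forecast of 1.5 kcal/mol for the gap by which the vinyl member would lie below the other, both barriers taken in electronic energy above the separated molecules at ωB97M-V/def2-TZVP//B3LYP-D3(BJ)/def2-SVP in the gas phase, came out 3.7 kcal/mol too large. In the calculation, the barrier in electronic energy above the separated molecules at ωB97M-V/def2-TZVP//B3LYP-D3(BJ)/def2-SVP in the gas phase of the methyl member lies 2.2 kcal/mol below that of the vinyl member.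

Now I go to the transition states. I start with C2-C1, the bond on the atom that carries the change. C2-C1 at the transition state of the vinyl member, 2.59 Å, and that bond at the transition state of the methyl member, 2.60 Å, are about the same. I note that and go to the other end of the dipole. C5-C3 at the transition state of the methyl member, 2.47 Å, is longer than that bond at the transition state of the vinyl member, 2.26 Å. The vinyl member still has its two new bonds to compare. C2-C1 at the transition state of the vinyl member, 2.59 Å, is longer than C5-C3, 2.26 Å.

Next I ask how far the bonds have come. By bond order is meant the Wiberg bond order in the IAO basis, at B3LYP-D3(BJ)/def2-SVP. The mean share of their change in bond order that the two forming bonds have made at the transition state of the vinyl member, 28%, is larger than that at the transition state of the methyl member, 22%. The transition state is early in both members. Then I ask how evenly the two new bonds change. The synchronicity at the transition state of the methyl member, 0.93, is larger than that at the transition state of the vinyl member, 0.81. I check the methyl member on its own. C5-C3 and C2-C1 are about equally far along at the transition state of the methyl member.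

Where does the step end? The reaction energy in electronic energy between the separate, relaxed molecules of the two sides at ωB97M-V/def2-TZVP//B3LYP-D3(BJ)/def2-SVP in the gas phase for the vinyl member, -68.1 kcal/mol, is higher than that for the methyl member, -78.3 kcal/mol. One more pair of barriers remains for me to read. The barrier in electronic energy above the separated molecules at B3LYP-D3(BJ)/def2-SVP in the gas phase for the vinyl member, -4.9 kcal/mol, is higher than that for the methyl member, -6.9 kcal/mol.

Does the barrier go with the C5-C3 distance in this pair?

In this pair the lower barrier in electronic energy above the separated molecules at ωB97M-V/def2-TZVP//B3LYP-D3(BJ)/def2-SVP in the gas phase goes with the longer C5-C3 distance at the transition state.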